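What could the forecaster see, and what not? It had the structures of the two molecules and the list of bonds that change. It had no number of the calculation. The reaction as drawn is `Clc1cccc([N+:10]#[C-:8])c1.Cl[c:3]1[n:9][n:7][c:2](Cl)[n:6][n:4]1>>Clc1cccc([N:10]=[C:8]2[C@@:3]3(Cl)[N:9]=[N:7][C@:2]2(Cl)[N:6]=[N:4]3)c1`. The step drawn here, read from left to right, is a [4+1] cycloaddition of an isocyanide to a 1,2,4,5-tetrazine. Partner A is `[C-:8]#[N+:10]c1cccc(Cl)c1`, which bears C8 and N10, and partner B is `Cl[c:3]1[n:9][n:7][c:2](Cl)[n:6][n:4]1`, which bears C2, C3, N4, N6, N7 and N9.

What do the structures themselves say? Partner B is a ring of six atoms with chlorine on two of them. C2 and C3 stand across that ring from each other, and each bears one chlorine. Partner A ends in C8, the terminal carbon, joined to N10 and through it to the chlorinated benzene ring. Two bonds form, C8-C3 and C8-C2, so both new bonds end on the same carbon. N4-N6 rises to a double bond, and so does N7-N9, while C3-N4, C3-N9, N6-C2 and C2-N7 each drop to a single bond. In the product C8 carries a double bond to N10.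

How high should the barrier be? The forecaster reasoned that the chlorines on C2 and C3 would make the ring electrophilic toward C8. It argued that the carbene-like character of C8 would help as well. The forecaster thought that the loss of the flat ring would keep the barrier from being tiny. These effects were expected to leave a moderate height.

How long should the two forming bonds be at the saddle point? The forecaster pictured C8 coming in tilted, lone pair first, and it expected C8-C2 to be shorter than C8-C3. The forecaster thought both bonds would still be long, since the ring carbons would not yet have pyramidalised.

Where on the path should the transition state stand? The forecaster expected a product only modestly downhill. From that it concluded that the transition state should be central.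

What does the calculation find at the saddle point itself? The optimised structure has a single imaginary frequency of 308i cm-1, and the path runs in one stage.

Now the forming bonds, one at a time. This structure shows C8-C3 measuring 1.99 Å at the transition state. The forecast of 2.40 Å for C8-C3 was 0.41 Å too long. The other forming bond appears as C8-C2 measuring 2.10 Å. The forecast of 2.15 Å for C8-C2 was 0.05 Å too long, which counts as a hit. Set side by side, C8-C2 at the transition state, 2.10 Å, is longer than C8-C3, 1.99 Å. The guess that C8-C2 would be the shorter bond does not hold as labelled, though C2 and C3 are equivalent in partner B. The closed bicycle has C8-C3 measuring 1.58 Å at the product end of the path and C8-C2 measuring 1.57 Å. C8-C3 makes up 69% of the stretching of the two forming bonds in the imaginary mode, and C8-C2 makes up 31% of the stretching of the two forming bonds in the imaginary mode.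

The next question concerns the bonding itself, and here by bond order is meant the Wiberg bond order in the IAO basis, by charge the IAO charge, at B3LYP-D3(BJ)/def2-SVP. The saddle point carries C8-C3 with a bond order of 0.40 at the transition state and C8-C2 with a bond order of 0.33. The nitrogen pairs stand at N4-N6 with a bond order of 1.59 and N7-N9 with a bond order of 1.59. How far is that along the way? C8-C3 has made 47% of its change in bond order, and C8-C2 has made 39% of its change in bond order. On average the two forming bonds stand at 43% of their change in bond order. The blind forecast that the transition state would be central holds: this is a central transition state.

Which way does charge move? The gap from the HOMO of partner A to the LUMO of partner B at B3LYP-D3(BJ)/def2-SVP, 3.5 eV, is smaller than the gap from the HOMO of partner B to the LUMO of partner A at B3LYP-D3(BJ)/def2-SVP, 5.6 eV. Partner A has given up 0.24 e of charge at the transition state, and partner B has taken up 0.24 e of charge at the transition state.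

How high is the climb, then? Unless something else is named, an energy here is an electronic energy at B3LYP-D3(BJ)/def2-TZVP on geometries from B3LYP-D3(BJ)/def2-SVP in the gas phase and a barrier is counted from the separated molecules. The partners pay for their new shapes, and the electronic distortion energy of partner B at B3LYP-D3(BJ)/def2-SVP in the gas phase, 30.4 kcal/mol, is larger than that of partner A, 0.4 kcal/mol. Their contact brings an electronic interaction energy of -20.6 kcal/mol between the two distorted partners at the transition state at B3LYP-D3(BJ)/def2-SVP in the gas phase.

And the surrounding medium? Going from the gas phase to the SMD (solvation model based on density) continuum model of toluene at B3LYP-D3(BJ)/def2-SVP, in electronic energy, raises the barrier, counted from the separated molecules, by 1.8 kcal/mol. Going from the gas phase to the SMD (solvation model based on density) continuum model of acetonitrile at B3LYP-D3(BJ)/def2-SVP, in electronic energy, raises the barrier, counted from the separated molecules, by 1.5 kcal/mol.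

Which height does each method give? Level after level on the same structures (the saddle point and the minima on both sides, from B3LYP-D3(BJ)/def2-SVP), the barrier in electronic energy above the separated molecules in the gas phase reads 10.1 kcal/mol at B3LYP-D3(BJ)/def2-SVP, 15.3 kcal/mol at M06-2X/def2-TZVP, 8.2 kcal/mol at PBE0-D3(BJ)/def2-TZVP, 14.8 kcal/mol at ωB97M-V/def2-TZVP and 13.7 kcal/mol at B3LYP-D3(BJ)/def2-TZVP. The blind forecast of 20.0 kcal/mol for the barrier in electronic energy above the separated molecules at B3LYP-D3(BJ)/def2-TZVP//B3LYP-D3(BJ)/def2-SVP in the gas phase was 6.3 kcal/mol too high.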